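`CC[C:8](=[C:5]=[O:9])[C:10](C)=[O:1].[CH2:3]=[O:4]`

C8 carries an ethyl group and is bonded to both C5 and C10. C10 carries a methyl group and the oxygen O1. C5 is the ketene carbon: it stands between C8 and O9 and has no other substituent. The partner offers a bare carbonyl, C3 doubly bonded to O4, with two hydrogens on C3. The reaction as drawn is `CC[C:8](=[C:5]=[O:9])[C:10](C)=[O:1].[CH2:3]=[O:4]>>CC[C:8]1=[C:10](C)[O:1][CH2:3][O:4][C:5]1=[O:9]`.

As drawn, from left to right, this step is a [4+2] cycloaddition of an alpha-oxoketene with a carbonyl compound to a 1,3-dioxin-4-one.

Two bonds form, O1-C3 and C5-O4. In the drawing, O1-C10, C8-C5 and C3-O4 each drop to a single bond, and C10-C8 rises to a double bond. The product holds a six-membered ring. But what does a drawing settle about timing, or about the height of the climb? Nothing, and so the reasoning has to start somewhere else.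

The forecaster reasoned that C5 was strongly electrophilic and that O4 was the most available nucleophile among the reacting atoms. It reasoned that O4 would attack C5 and push negative charge onto O1. The forecaster expected O1 to close onto C3 only once that charge had built up. Such a course should give a path in two stages through a single transition state, with C5-O4 changing before O1-C3. The forecaster argued that well-matched orbitals should keep the barrier down. It judged that the transition state would be central.

Now to the calculation, which is the test of all this. The level is B3LYP-D3(BJ)/def2-SVP in the gas phase and the energies are given in electronic energy, unless something else is named; a barrier is counted from the complex of the two partners. By bond order is meant the Wiberg bond order in the IAO basis, by charge the IAO charge.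

How far apart do O1 and C3 stand on the climb, and how far C5 and O4? 25% into the stretch of the path in which the bonds change, the electronic energy at B3LYP-D3(BJ)/def2-SVP in the gas phase stands at 6.3 kcal/mol above the complex of the two partners; O1-C3 is 2.19 Å long (bond order 0.16), C5-O4 is 2.23 Å long (0.13).

Where, then, does the transition state lie? The transition state comes at 31% of the stretch of the path in which the bonds change. The blind forecast that the transition state would be central does not hold: judged by how far the bond changes have come at the transition state, 17% on average (under 40% early, over 60% late), the transition state is early; the per cent of the stretch says where it lies on the way, which is another measure.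

In what order do O1-C3 and C5-O4 change? The blind forecast that C5-O4 would change before O1-C3 along the path does not hold: along the path O1-C3 and C5-O4 change together.

On the overall course, the forecast that the path would run in two stages holds: the path runs in two stages through a single transition state, with no minimum between them.

And once past the transition state, how long are O1-C3 and C5-O4? 74% into the stretch of the path in which the bonds change, the electronic energy at B3LYP-D3(BJ)/def2-SVP in the gas phase stands at 13.0 kcal/mol below the complex of the two partners; O1-C3 is 1.64 Å long (bond order 0.73), C5-O4 is 1.59 Å long (0.73). The point at 74% of that stretch is not the path's end: its energy stands 19.5 kcal/mol above the minimum at the product end of the path. The step has a reaction energy of -32.5 kcal/mol in electronic energy between the minima at the two ends of the path at B3LYP-D3(BJ)/def2-SVP in the gas phase.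

How high is the barrier itself? The larger basis gives a barrier of 9.9 kcal/mol in electronic energy above the complex of the two partners at ωB97M-V/def2-TZVP//B3LYP-D3(BJ)/def2-SVP in the gas phase. On the path itself the climb comes out as a barrier of 6.5 kcal/mol in electronic energy above the complex of the two partners at B3LYP-D3(BJ)/def2-SVP in the gas phase. The blind forecast of 12.0 kcal/mol for the barrier in electronic energy above the complex of the two partners at B3LYP-D3(BJ)/def2-SVP in the gas phase lies 5.5 kcal/mol over the calculated value.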